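`O=C1CC[N+:5](=[CH2:4])[N-:3]1.COC[C:7](C)=[CH2:9]>>COC[C@@:7]1(C)[CH2:4][N:5]2CCC(=O)[N:3]2[CH2:9]1`

`O=C1CC[N+:5](=[CH2:4])[N-:3]1.CC[C:7](C)=[CH2:9]>>CC[C@:7]1(C)[CH2:4][N:5]2CCC(=O)[N:3]2[CH2:9]1`

The two reactions drawn here belong to one class: read from left to right, each is a 1,3-dipolar cycloaddition of an azomethine imine to an alkene.

Both reactions start from the same dipole, a five-membered ring built from two adjacent nitrogens, two methylene carbons and a carbonyl carbon. N5 carries the positive charge and a double bond out of the ring to the methylene carbon C4. N3 carries the negative charge and sits next to the carbonyl carbon. The alkene partner in both reactions has a bare methylene end, C9, double-bonded to C7, and C7 also carries a methyl group. Two bonds form, C4-C7 and N3-C9. C4-N5 drops to a single bond, and C7-C9 drops to a single bond. No atom is lost from either partner. The one group that changes sits directly on C7, an atom that takes on a new bond: the methoxymethyl member has a methoxymethyl group there, and the ethyl member has an ethyl group. Each product is a neutral bicycle. Its new five-membered ring runs through N3, N5, C4, C7 and C9, and it shares N3 and N5 with the original ring. In each product, C7 is a ring carbon with four carbon neighbours.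

The geometries come from the gas phase for both media; the zero of both barriers is the separated molecules; every barrier below is an electronic energy at B3LYP-D3(BJ)/def2-SVP; a gap is called only where it is larger than 1.0 kcal/mol.

The barriers in the gas phase are 8.2 kcal/mol for the methoxymethyl member and 9.7 kcal/mol for the ethyl member; the methoxymethyl member's is the lower by 1.5 kcal/mol.

In a conductor-like polarizable continuum model of toluene, the methoxymethyl member has a barrier of 10.3 kcal/mol and the ethyl member one of 12.0 kcal/mol; the gap is 1.7 kcal/mol, and the lower barrier is the methoxymethyl member's.

With the change of medium the methoxymethyl member's barrier moves by +2.1 kcal/mol and the ethyl member's by +2.3 kcal/mol; the gap, the ethyl member's barrier less the methoxymethyl member's, goes from +1.5 kcal/mol to +1.7 kcal/mol: a move of 0.2 kcal/mol.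

Over 105 counted pairs, made of 134 reactions of this class, barriers move by 2.2 kcal/mol in the median, gaps by 0.4 kcal/mol, each taken without its sign; in eight of ten pairs the gap moves by 0.7 kcal/mol at most; the order that is called in the gas phase, in 79 pairs, stands in the conductor-like model of toluene in 76, is turned round in none and is too close to call in 3; this pair is one of those counted.

If a further pair of this class is in question, carry the gap over from the gas phase to the conductor-like model of toluene unchanged and allow 0.7 kcal/mol, which covers eight cases of ten; a single barrier is another matter: its median move, 2.2 kcal/mol, is at least twice the gap's, 0.4 kcal/mol; how true the continuum model is lies outside these numbers.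

Here the gap moves by 0.2 kcal/mol, which is within the allowance of 0.7 kcal/mol; the methoxymethyl member has the lower barrier in the gas phase and in the conductor-like model of toluene alike: the order holds.

How often such an estimate holds was counted on some computed cases of the class; for further cases it may hold less often.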